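Start with what sits on the reacting atoms, and for that you need the drawing: `C=[C:5]1[O:8][C:9](=O)[C@:2]1(C)c1ccoc1>>C=[C:5]=[O:8].C[C:2](c1ccoc1)=[C:9]=O`. As drawn, from left to right, this step is a [2+2] cycloreversion of a 4-alkylidene beta-lactone to two ketenes. What do you see on the ring of `C=[C:5]1[O:8][C:9](=O)[C@:2]1(C)c1ccoc1`? Four atoms make it up: C2, C5, O8 and C9. C5 carries a methylene group through an exocyclic double bond, and it is bonded to the ring oxygen O8. O8 is also bonded to C9, the carbonyl carbon of the lactone, which holds its own exocyclic oxygen. C2 lies between C9 and C5. It has no hydrogen: its four bonds run to C5, C9, a methyl group and a furan ring, and the furan is attached through a carbon that has no bond to the furan oxygen. As drawn, C2 is a quaternary stereocentre, carrying the only stereo mark in the reactant.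

Which bonds change? Look at the two opposite sides of the ring. C2-C5 breaks and C9-O8 breaks. Of the four ring bonds, that leaves two, and each of them changes as well: C2-C9 rises to a double bond, and O8-C5 rises to a double bond. The methyl group, the furan ring, the methylene group and the carbonyl oxygen keep the bonds they have in the drawing.

And what stands on the right of the arrow? One molecule is `C=[C:5]=[O:8]`, where C5 now bears its methylene group and O8, each through a double bond. The other is `C[C:2](=[C:9]=O)c1ccoc1`, where C2 now bears the methyl group, the furan ring and a double bond to C9, and C9 bears its carbonyl oxygen as well.

B3LYP-D3(BJ)/def2-SVP for energies, geometries and harmonic frequencies alike, an ideal gas at 298.15 K and 1 atm; in this class one molecule passes through the saddle point, and barriers count from the reactant at its lowest located minimum. From electronic to Gibbs free energy a barrier adds three changes: zero-point energy, thermal enthalpy, and entropy times minus the temperature. 46.9 kcal/mol in electronic energy, 44.2 kcal/mol in free energy: a correction of -2.7 kcal/mol. By itself the entropy term is -0.4 kcal/mol: on one molecule's way to the saddle point, translation and nearly all rotation stay as they were. 55 reactions of the class are counted: their median correction is -3.2 kcal/mol, and four of five run from -3.7 kcal/mol to -2.8 kcal/mol; here it lies over that range. What to try on a further reaction of the class: take off 3.2 kcal/mol, allow a margin of 0.5 kcal/mol; at least four cases in five stayed inside that. Here: 43.7 kcal/mol with the median correction, 44.2 kcal/mol by the calculation: 0.5 kcal/mol apart, inside the margin; the margin is the longer of that range's two sides from the median, so a reaction beyond the end nearer the median can still lie inside it.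

How often such an estimate holds was counted on some computed cases of the class; for further cases it may hold less often.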